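`CO[c:3]1[cH:1][cH:10][cH:9]c(=O)[o:6]1.CS[C:5]#[CH:4]>>CO[C@:3]12[CH:1]=[CH:10][C@H:9](C(=O)[O:6]1)[C:5](SC)=[CH:4]2`

`CO[c:3]1[cH:1][cH:10][cH:9]c(=O)[o:6]1.FC(F)(F)[C:5]#[CH:4]>>CO[C@:3]12[CH:1]=[CH:10][C@H:9](C(=O)[O:6]1)[C:5](C(F)(F)F)=[CH:4]2`

Taken from left to right as drawn, the one reaction is a Diels-Alder reaction of a 2-pyrone with an alkyne and so is the other.

The one change is a group on the alkyne: the methylthio member has a methylthio group where the trifluoromethyl member has a trifluoromethyl group. On the left-hand side of each reaction stand two molecules. One is the same in both members: a six-membered pyrone ring with a methoxy group on C3, the ring oxygen O6 between C3 and the carbonyl carbon, and C1, C10 and C9 as the three ring carbons that each carry a hydrogen. The other is a terminal alkyne with C5 and C4 as its two carbons, C4 bearing a hydrogen. On the right-hand side stands one bridged bicyclic molecule. Two bonds form, the same in both members: C9-C5 and C3-C4. No bond between two atoms is gone. In the pyrone ring, C1-C3 and C9-C10 drop to single bonds and C10-C1 rises to a double bond. The triple bond C5-C4 drops to a double bond. C3 and C9 are the bridgeheads on the right-hand side, with O6 and the carbonyl carbon as one of the bridges between them. The changed group stands directly on an atom whose bonds change, on both sides: on the left-hand side on the alkyne carbon C5, on the right-hand side on C5 as a ring alkene carbon bonded to C9 and C4.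

Right-hand side less left-hand side, taken between the separate, relaxed molecules of the two sides: that is either member's reaction energy; reactants and products keep their gas-phase structures, and the solvent model is applied to these in a single-point calculation; the four reaction energies are electronic energies, computed at B3LYP-D3(BJ)/def2-SVP; two reaction energies within 1.0 kcal/mol of each other are too close to call; otherwise the more negative one is named as the lower. The methylthio member has a reaction energy of -34.6 kcal/mol in the gas phase, the trifluoromethyl member one of -38.1 kcal/mol; the trifluoromethyl member's reaction energy is the lower of the two, by 3.5 kcal/mol. The reaction energies in a conductor-like polarizable continuum model of acetonitrile are -33.3 kcal/mol (the methylthio member) and -37.0 kcal/mol (the trifluoromethyl member), so that the trifluoromethyl member lies 3.7 kcal/mol lower. The difference, the trifluoromethyl member's reaction energy less the methylthio member's, is itself a reaction energy: that of a formal exchange, the trifluoromethyl member's reaction run forwards and the methylthio member's run backwards. The step from the gas phase to the conductor-like model of acetonitrile changes the reaction energy of the methylthio member by +1.3 kcal/mol and that of the trifluoromethyl member by +1.1 kcal/mol: the difference goes from -3.5 kcal/mol to -3.7 kcal/mol, a change of 0.2 kcal/mol. For this class the count runs over 533 pairs, which draw on 315 reactions: this change of medium shifts a reaction energy by 2.0 kcal/mol and the difference within a pair by 0.5 kcal/mol, median sizes; in eight pairs out of ten the difference changes by at most 0.9 kcal/mol; a lower member can be named in the gas phase in 414 pairs: in the conductor-like model of acetonitrile the same member is lower in 383, the other in none, and the call is too close in 31; this pair is part of that count. For one more pair from the class, no correction is applied: the difference in the gas phase is taken over in the conductor-like model of acetonitrile, and eight times out of ten that misses by 0.9 kcal/mol or less; of the 414 ranked pairs the ranking survives in 383; the 0.5 kcal/mol of a difference compares with 2.0 kcal/mol for a reaction energy on its own: at least double; the counts compare one setting with the other and give no verdict on the continuum model. Held against that rule, this pair's difference changes by 0.2 kcal/mol, within the rule's 0.9 kcal/mol; in the gas phase as in the conductor-like model of acetonitrile, the lower reaction energy belongs to the trifluoromethyl member.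

How often such an estimate holds was counted on some computed cases of the class; for further cases it may hold less often.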